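Start with who sits where on the two partners. The nitrile oxide `Cl[C:5]#[N+:7][O-:8]` carries a chlorine on C5, and that is the only substituent on C5. C5 is triply bonded to N7, which bears a formal plus charge, and N7 is singly bonded to O8, which bears a formal minus charge and has nothing else on it. So this partner is a linear chain of three heavy atoms as drawn, with a chlorine on the carbon end. The alkene `CC(C)OC(=O)[CH:9]=[CH2:4]` has C4 as a bare methylene end. Its other alkene carbon, C9, carries one hydrogen and the ester group, and the alcohol part of that ester is an isopropyl group.

Now look at the ends. The chain offers C5 and O8 as its termini, and the alkene offers C4 and C9. The drawn product `CC(C)OC(=O)[C@H:9]1[O:8][N:7]=[C:5](Cl)[CH2:4]1` settles the pairing: C5 is joined to C4, and O8 is joined to C9. That gives a five-membered ring running O8, N7, C5, C4, C9 and back to O8. Two bonds form, and none breaks as drawn. The formal charges on N7 and O8 are gone in the product. C4 is now a ring methylene between C5 and C9, C5 has a double bond to N7, and C9 is a stereocentre bound to O8, C4, the ester group and its hydrogen.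

At the saddle point the reacting atoms make up a ring of five atoms, and the ester carbonyl group is s-cis to the reacting C4-C9 double bond. How high does that saddle point stand?

No structure was relaxed in a solvent: each number there rests on single points at the gas-phase geometries and is set against the gas phase; energies are electronic, at B3LYP-D3(BJ)/def2-SVP, the barrier counted from the complex of the two partners; 0.5 kcal/mol or less counts as about the same.

For this step the calculation gives a barrier of 8.5 kcal/mol in the gas phase.

C5 keeps its chlorine through the step, and C9 keeps its ester group.

Acetonitrile lowers the barrier by 0.4 kcal/mol in the conductor-like model and lowers it by 0.9 kcal/mol in SMD: the first counts as about the same as in the gas phase.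

Toluene lowers the barrier by 0.2 kcal/mol in the conductor-like model and lowers it by 0.6 kcal/mol in SMD: the first counts as about the same as in the gas phase.

Acetonitrile and toluene leave the barrier about where the other does, 0.2 kcal/mol apart, both in the conductor-like model.

The charges are IAO charges.

The labelled atoms are C5, N7 and O8 of the nitrile oxide and C4 and C9 of the alkene as drawn: at them C5-C4 and O8-C9 form, C5-N7 drops to a double bond and C4-C9 drops to a single bond.

The labelled atoms bear 0.19 e less charge, whatever its sign, at the transition state than at the reactant end of the path.

In every 100 steps computed alike whose labelled atoms bear over 0.10 e less charge, signs aside, at the transition state, acetonitrile in the conductor-like model lowers the barrier in 31, raises it in 34 and leaves it about the same in 35: this step belongs to the 35 with about the same barrier; in SMD acetonitrile lowers this step's barrier.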